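The bonds to be made in `C[C:8](=[CH2:6])[C:9](F)=[CH2:4].COC(=O)OC[CH:3]=[O:1]>>COC(=O)OC[C@@H:3]1[CH2:4][C:9](F)=[C:8](C)[CH2:6][O:1]1` are C4-C3 and C6-O1, and the drawing shows none broken outright. Four other bonds are rewritten in the same step: C3-O1 and C4-C9 drop to a single bond, as does C8-C6, while C9-C8 rises to a double bond. The methylene end C4 meets the aldehyde carbon C3, and the methylene end C6 meets the aldehyde oxygen O1, so a six-membered ring closes through O1, C3, C4, C9, C8 and C6. In that ring, fluorine stands on C9, the methyl group stands on C8, and the side chain with the carbonate group stays on C3. The step drawn here, read from left to right, is a hetero-Diels-Alder reaction of a diene with a heterodienophile.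

How high is the barrier of this step? Which kind of energy is meant by that height, and what becomes of it on other levels and in other media? The setting, unless another is named: electronic energy, ωB97M-V/def2-TZVP//B3LYP-D3(BJ)/def2-SVP, the gas phase, with a barrier measured from the separated molecules. In that setting the calculation assigns the step a barrier of 23.9 kcal/mol at ωB97M-V/def2-TZVP//B3LYP-D3(BJ)/def2-SVP in the gas phase, in electronic energy, above the separated molecules.

Zero-point energy comes next, and the same saddle point then carries a barrier of 26.0 kcal/mol at ωB97M-V/def2-TZVP//B3LYP-D3(BJ)/def2-SVP in the gas phase, in electronic energy with zero-point energy, above the separated molecules. Enthalpy brings a barrier of 25.2 kcal/mol at ωB97M-V/def2-TZVP//B3LYP-D3(BJ)/def2-SVP in the gas phase, in enthalpy, above the separated molecules. The step in free energy has a barrier of 39.6 kcal/mol at ωB97M-V/def2-TZVP//B3LYP-D3(BJ)/def2-SVP in the gas phase, in free energy (harmonic, 1 atm), above the separated molecules. A separate treatment of the low modes leads to a barrier of 40.1 kcal/mol at ωB97M-V/def2-TZVP//B3LYP-D3(BJ)/def2-SVP in the gas phase, in free energy (low modes after Grimme, 1 atm), above the separated molecules.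

The standard state of a dissolved species is the fixed concentration to which its free energy is referred. On that footing the harmonic treatment yields a barrier of 37.7 kcal/mol at ωB97M-V/def2-TZVP//B3LYP-D3(BJ)/def2-SVP in the gas phase, in free energy (harmonic, 1 M), above the separated molecules. The low-mode treatment yields a barrier of 38.2 kcal/mol at ωB97M-V/def2-TZVP//B3LYP-D3(BJ)/def2-SVP in the gas phase, in free energy (low modes after Grimme, 1 M), above the separated molecules.

The geometries now stay fixed while the electronic method is exchanged. Side by side, with the saddle point and the minima on both sides kept as optimised at B3LYP-D3(BJ)/def2-SVP, the barrier in electronic energy above the separated molecules in the gas phase comes to 16.8 kcal/mol at B3LYP-D3(BJ)/def2-SVP, 23.2 kcal/mol at ωB97X-D/6-311+G(d,p), 24.9 kcal/mol at ωB97X-D/def2-TZVP and 23.9 kcal/mol at ωB97M-V/def2-TZVP. Measured against the method of the geometry itself, from B3LYP-D3(BJ)/def2-SVP to ωB97X-D/6-311+G(d,p)//B3LYP-D3(BJ)/def2-SVP the barrier, counted from the separated molecules, rises by 6.4 kcal/mol; both barriers are in electronic energy in the gas phase. The second comparison runs likewise: from B3LYP-D3(BJ)/def2-SVP to ωB97X-D/def2-TZVP//B3LYP-D3(BJ)/def2-SVP the barrier, counted from the separated molecules, rises by 8.1 kcal/mol; both barriers are in electronic energy in the gas phase.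

Solvent enters last. For acetonitrile, the barrier, counted from the separated molecules, rises by 2.8 kcal/mol on the way from the gas phase into a conductor-like polarizable continuum model of acetonitrile, at B3LYP-D3(BJ)/def2-SVP, in electronic energy. With the other model of acetonitrile, the barrier, counted from the separated molecules, rises by 2.5 kcal/mol on the way from the gas phase into the SMD (solvation model based on density) continuum model of acetonitrile, at B3LYP-D3(BJ)/def2-SVP, in electronic energy. For toluene, the barrier, counted from the separated molecules, rises by 1.5 kcal/mol on the way from the gas phase into a conductor-like polarizable continuum model of toluene, at B3LYP-D3(BJ)/def2-SVP, in electronic energy. With the other model of toluene, the barrier, counted from the separated molecules, rises by 1.4 kcal/mol on the way from the gas phase into the SMD (solvation model based on density) continuum model of toluene, at B3LYP-D3(BJ)/def2-SVP, in electronic energy.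

The ring product lies at the far end of the path. The path shows a reaction energy of -23.6 kcal/mol at B3LYP-D3(BJ)/def2-SVP in the gas phase, in electronic energy, between the minima at the two ends of the path. The step ends with a reaction energy of -26.1 kcal/mol at ωB97M-V/def2-TZVP//B3LYP-D3(BJ)/def2-SVP in the gas phase, in electronic energy, between the minima at the two ends of the path. The path computed for this step runs through the exo saddle point.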